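Which bonds have to be made and broken in `CO[C:6](=[O:7])[N-:3][N+:2]#[C:5]C1OCCO1>>CO[c:6]1[o:7][c:5](C2OCCO2)[n:2][n:3]1`?

As drawn, from left to right, this step is a ring closure of an N-acyl nitrile imine to a 1,3,4-oxadiazole. The ring closes through the carbonyl oxygen of the alkoxycarbonyl group on nitrogen, not through that group's alkoxy oxygen.

What is new on the product side? C5-O7 is the one new bond, and it joins the carbon at the end of the nitrile imine to the carbonyl oxygen. No bond breaks, and no atom leaves its partner.

Which drawn bonds change their order? C6-O7, the carbonyl double bond of the reactant, drops to a single bond. N3-C6 rises to a double bond. C5-N2, drawn triple in the reactant, is drawn as a double bond in the Kekulé form of the product.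

What are the two molecules? The reactant is an open chain with a formal negative charge on N3 and a formal positive charge on N2. The product carries no formal charges and has a five-membered ring of one oxygen, two nitrogens and two carbons. Its ring atoms run in the order O7, C5, N2, N3, C6.

What sits at the reacting atoms? C6 bears the methoxy group. C5 bears a dioxolane ring, bound through the carbon between that ring's two oxygens.

Each reaction energy is taken between the reactant and the product, each at its lowest located minimum; one set of geometries, optimised at B3LYP-D3(BJ)/def2-SVP, serves both levels; electronic energies in the gas phase are used throughout. For this step the calculation gives a reaction energy of -22.4 kcal/mol at B3LYP/def2-SVP and of -21.7 kcal/mol at B3LYP-D3(BJ)/def2-SVP: a shift of +0.7 kcal/mol. In this class, with 134 steps counted, the shift has its median at -0.9 kcal/mol; -1.0 kcal/mol to -0.5 kcal/mol holds eight of ten; this step, one of those counted, lies over that span. Given a further step of the class, take 0.9 kcal/mol off the value at B3LYP/def2-SVP, and the result estimates its reaction energy at B3LYP-D3(BJ)/def2-SVP; the margin is 0.4 kcal/mol, as far as that span reaches from the median; such a margin covers the move from one level to the other and says nothing of the error left at the second. Applied to this step, the rule turns -22.4 kcal/mol into -23.3 kcal/mol (less 0.9 kcal/mol); the value computed at B3LYP-D3(BJ)/def2-SVP is -21.7 kcal/mol; 1.6 kcal/mol apart, outside the margin. This step's reaction energy is better taken from ωB97M-V/def2-TZVP, which on the same geometries gives -31.2 kcal/mol.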